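`CC(C)/[CH:3]=[S+:1]/[O-:2].FC(F)(F)C(F)(F)[CH:7]=[CH2:4]`

One reactant carries an isopropyl group on C3. C3 also holds one hydrogen and is doubly bonded to S1. S1 bears the positive formal charge, and O2, bonded to S1, bears the negative one. The other reactant is a terminal alkene: C4 is a methylene end, doubly bonded to C7, and C7 holds one hydrogen and the pentafluoroethyl group.

Written out with its labels, the step is `CC(C)/[CH:3]=[S+:1]/[O-:2].FC(F)(F)C(F)(F)[CH:7]=[CH2:4]>>CC(C)[C@H:3]1[S:1][O:2][CH2:4][C@H:7]1C(F)(F)C(F)(F)F`.

As drawn, from left to right, this step is a 1,3-dipolar cycloaddition of a sulfine (a thiocarbonyl oxide) to an alkene.

The drawn product has a ring of five atoms, running C3, S1, O2, C4, C7 and back to C3. Two bonds form, C3-C7 and O2-C4. C3 meets C7 and O2 meets C4: the carbon end of the sulfine joins the carbon that bears the pentafluoroethyl group, and the oxygen end joins the methylene end. The isopropyl and pentafluoroethyl groups therefore stand on neighbouring ring atoms. C3-S1 drops to a single bond, and C7-C4 drops to a single bond. S1-O2 is drawn single on both sides. The formal charges are gone from the drawn product, C3 and C7 are drawn as stereocentres, and every atom of both reactants is found in the product.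

That leaves three open questions. How high is the barrier on the way to the ring? Where on the path does the transition state lie? And do the two new bonds change together or one after the other?

Two conventions come in here, ahead of any value. In what comes, energies are given in electronic energy at B3LYP-D3(BJ)/def2-SVP in the gas phase, unless something else is named, and a barrier is counted from the complex of the two partners. Also the bond orders are of Wiberg's kind, in the IAO basis.

The things to watch are the two gaps that have to close, between C3 and C7 and between O2 and C4. The opening look at them comes near the start of the stretch in which the bonds change. 3% into the stretch of the path in which the bonds change, the electronic energy at B3LYP-D3(BJ)/def2-SVP in the gas phase stands at 5.0 kcal/mol above the complex of the two partners; C3-C7 is 2.76 Å long (bond order 0.05), O2-C4 is 2.50 Å long (0.08).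

The next place to look is the top of the path, and the question there is its height. The calculation finds a barrier in electronic energy above the complex of the two partners at B3LYP-D3(BJ)/def2-SVP in the gas phase that comes to 14.3 kcal/mol. Beside it stands a barrier in electronic energy above the complex of the two partners at ωB97M-V/def2-TZVP//B3LYP-D3(BJ)/def2-SVP in the gas phase that comes to 23.4 kcal/mol.

Where along the stretch does that top stand? The transition state lies at 52% of the stretch of the path in which the bonds change. Judged by how far the bond changes have come, the transition state is early.

Now each of the two new bonds, taken on its own. At what point of the stretch does each reach the midpoint of its change? C3-C7 is half changed at 61% of the stretch of the path in which the bonds change. O2-C4 is half changed at 57% of that stretch. Does the path divide into separate stages for these changes? Along the path the bonds change in one stage.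

A further look at the same two distances belongs near the close of the stretch. 96% into the stretch of the path in which the bonds change, the electronic energy at B3LYP-D3(BJ)/def2-SVP in the gas phase stands at 14.6 kcal/mol below the complex of the two partners; C3-C7 is 1.83 Å long (bond order 0.88), O2-C4 is 1.48 Å long (0.93). The point at 96% of that stretch is not the path's end: its energy stands 17.0 kcal/mol above the minimum at the product end of the path. The step has a reaction energy of -31.6 kcal/mol in electronic energy between the minima at the two ends of the path at B3LYP-D3(BJ)/def2-SVP in the gas phase. The def2-SVP basis is too small for the bonds of oxidised sulfur. This step's reaction energy is better taken from ωB97M-V/def2-TZVP, which on the same geometries gives -24.7 kcal/mol.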